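`C[C:9]1=[C:5](C(F)(F)F)[CH2:4][O:3][S@@:1](=O)[CH2:6]1`

Let us start with what has to go: C6-S1 and C4-O3 are the two bonds that break in `C[C:9]1=[C:5](C(F)(F)F)[CH2:4][O:3][S@@:1](=O)[CH2:6]1>>C[C:9]([C:5](C(F)(F)F)=[CH2:4])=[CH2:6].O=[S:1]=[O:3]`. Nothing here joins two atoms that were apart. As drawn, from left to right, this step is a retro-hetero-Diels-Alder loss of sulfur dioxide from a sultine to a diene.

We read the left side on the board, atom by atom. The ring has six atoms: S1, O3, C4, C5, C9 and C6. S1 is a stereocentre as drawn, and it carries an exocyclic oxygen besides O3 and C6. C4 and C6 are the two methylene carbons, C4 joined to O3 and C6 joined to S1. C5 bears the trifluoromethyl group, C9 bears the methyl group, and the ring double bond runs between these two carbons.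

Now the right side, where two molecules stand and every ring atom reappears in one of them. C9-C5 drops to a single bond, C6-C9 rises to a double bond, and C5-C4 rises to a double bond, so the chain C6, C9, C5, C4 leaves as the diene. The methyl group stays on C9 and the trifluoromethyl group stays on C5, so both sit on the inner carbons of that diene. O3-S1 rises to a double bond, and S1 leaves with O3 and its exocyclic oxygen as sulfur dioxide.

The drawing gives us the atoms; the energies and the bond lengths along the path have to come from the calculation. One convention for the board: unless the sentence names something else, read every energy as electronic energy at B3LYP-D3(BJ)/def2-SVP in the gas phase and every barrier as measured from the minimum at the reactant end of the path. Likewise, charges are IAO charges and bond orders are Wiberg bond orders in the IAO basis.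

In the calculation, along the path the bonds change in one stage. The reacting atoms at the transition state form a ring of six atoms, and the shape is exo.

We walk the path from the reactant end and keep our eyes on C6-S1 and C4-O3: at 26% of the stretch of the path in which the bonds change, the electronic energy at B3LYP-D3(BJ)/def2-SVP in the gas phase is 14.3 kcal/mol above the minimum at the reactant end of the path, with C6-S1 at 2.23 Å (bond order 0.55), C4-O3 at 1.70 Å (0.70).

How high is the transition state? The calculation finds an 18.6 kcal/mol barrier above the minimum at the reactant end of the path, in electronic energy at B3LYP-D3(BJ)/def2-SVP in the gas phase. Right beside it stands a 24.1 kcal/mol barrier above the minimum at the reactant end of the path, in electronic energy at ωB97M-V/def2-TZVP//B3LYP-D3(BJ)/def2-SVP in the gas phase.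

Where on the path does this saddle point lie? 42% of the stretch of the path in which the bonds change lies before the transition state. Is that early or late? Early or late is judged here by the bond orders: on average the two breaking bonds have come 55% of their way at the transition state (early under 40%, late over 60%), which makes it central; the place on the way, in per cent of the stretch, is a second measure.

On the other side of the saddle point, we stay with the two labels C6-S1 and C4-O3: at 77% of the stretch of the path in which the bonds change, the electronic energy at B3LYP-D3(BJ)/def2-SVP in the gas phase is 12.2 kcal/mol above the minimum at the reactant end of the path, with C6-S1 at 2.61 Å (bond order 0.15), C4-O3 at 2.40 Å (0.09). The path goes on beyond the point at 77% of that stretch: the energy there is still 6.5 kcal/mol above the minimum at the product end of the path. For the step as a whole, the calculation gives a 5.7 kcal/mol reaction energy between the minima at the two ends of the path, in electronic energy at B3LYP-D3(BJ)/def2-SVP in the gas phase.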